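The bonds that have to be made and broken carry their atom labels in `C[N+:3](=[CH2:9])[N-:7]C(=O)C(F)(F)F.CS(=O)(=O)/[CH:8]=[CH:1]/C>>CS(=O)(=O)[C@H:8]1[N:7](C(=O)C(F)(F)F)[N:3](C)[CH2:9][C@@H:1]1C`. The step drawn here, read from left to right, is a 1,3-dipolar cycloaddition of an azomethine imine to an alkene. The azomethine imine `C[N+:3](=[CH2:9])[N-:7]C(=O)C(F)(F)F` is built on a chain of three atoms, C9, N3 and N7. C9 is a methylene end, doubly bonded to N3, which carries a methyl group and the formal positive charge. N7, bonded to N3, carries the formal negative charge and a trifluoroacetyl group. The alkene `CS(=O)(=O)/[CH:8]=[CH:1]/C` has its two groups trans across the double bond between C8 and C1: C8 bears a methylsulfonyl group and one hydrogen, C1 a methyl group and one hydrogen. Two bonds form. C9-C1 joins the methylene end to the alkene carbon that bears the methyl group, and N7-C8 joins the acylated nitrogen to the alkene carbon that bears the sulfonyl group. What is broken is the second bond of each of the two double bonds: C9-N3 drops to a single bond, and C1-C8 drops to a single bond. The product `CS(=O)(=O)[C@H:8]1[N:7](C(=O)C(F)(F)F)[N:3](C)[CH2:9][C@@H:1]1C` is a five-membered ring of N3, N7, C8, C1 and C9, with no formal charge on either nitrogen. C8 and C1 are stereocentres in the product, with the configurations as drawn. The structures are the gas-phase ones throughout, and a solvent model is laid on them in single-point calculations; a barrier is counted from the separated molecules; one level serves throughout, B3LYP-D3(BJ)/def2-SVP, and the energies are electronic. For this step the calculation gives a barrier of 7.6 kcal/mol in a conductor-like polarizable continuum model of acetonitrile and of 6.7 kcal/mol in the SMD (solvation model based on density) continuum model of acetonitrile; that makes a shift of -0.9 kcal/mol. In the class as counted, 247 steps, this change of model moves the barrier by -0.7 kcal/mol in the median; -1.2 kcal/mol to -0.4 kcal/mol covers eight of ten steps; this step belongs to those counted and lies within that span. With a further step of the class in view, the estimate of the barrier in the SMD model of acetonitrile is the value in the conductor-like model of acetonitrile less 0.7 kcal/mol, plus or minus 0.5 kcal/mol, the span's greatest distance from the median; the margin is as wide as the shift scatters in the class and says nothing of a model's accuracy; the margin of this class is larger than half of its median shift (0.5 kcal/mol against 0.7 kcal/mol): in eight of ten counted steps the barrier shifts the same way, by -1.2 kcal/mol at one end and -0.4 kcal/mol at the other. With this step's own numbers the rule reads 7.6 kcal/mol less 0.7 kcal/mol, or 6.9 kcal/mol; computed in the SMD model of acetonitrile, the barrier is 6.7 kcal/mol, so that 0.2 kcal/mol lies between the two, inside the margin; the barrier in the conductor-like model of acetonitrile, left as it is, lies 0.9 kcal/mol from the value computed in the SMD model of acetonitrile. On the same geometries the more reliable ωB97M-V/def2-TZVP puts this step's gas-phase barrier 9.2 kcal/mol higher than B3LYP-D3(BJ)/def2-SVP does.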